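The question is what happens to the bonds along the path of `CC(C)(C)[C:7]#[N+:1][S-:6].C[C:9]1=[CH:3]C1>>CC(C)(C)[C:7]1=[N:1][S:6][C@H:3]2C[C@@:9]12C`, where the transition state lies and how high the barrier is.

Two bonds have to be made, C7-C9 and S6-C3. The link between C7 and N1 is drawn triple on the left and double on the right, and C9-C3 drops to a single bond. On the left, N1 carries the positive formal charge and S6 the negative one; on the right, both charges are gone. The step drawn here, read from left to right, is a 1,3-dipolar cycloaddition of a nitrile sulfide to an alkene.

The labels give the connections. In the nitrile sulfide, C7 is bonded to N1 and N1 to S6, and C7 also carries the tert-butyl group. In the alkene, C9 and C3 are the doubly bonded ring carbons: C9 carries the methyl group, C3 carries a hydrogen, and a methylene group links the two. Each end of the chain C7, N1, S6 takes one alkene carbon, C7 the carbon C9 and S6 the carbon C3, so the new ring runs through C7, N1, S6, C3 and C9. The drawn product has a five-membered ring that shares an edge with a three-membered ring. C3 and C9 are stereocentres there.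

Three things have to be settled from the path: the place of the transition state, its height, and how far the new bonds have come there. In what comes, barriers are counted from the complex of the two partners; unless something else is named they are given in electronic energy, in the gas phase, at B3LYP-D3(BJ)/def2-SVP. Throughout, the bond orders are of Wiberg's kind, in the IAO basis.

The atoms to look at are C7 and C9, and with them S6 and C3: at 25% of the stretch of the path in which the bonds change the electronic energy at B3LYP-D3(BJ)/def2-SVP in the gas phase is 10.2 kcal/mol above the complex of the two partners, with C7-C9 at 2.47 Å (bond order 0.18), S6-C3 at 2.72 Å (0.21).

Where does the transition state lie? The transition state comes at 26% of the stretch of the path in which the bonds change.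

How high is the barrier? The calculation gives a 10.1 kcal/mol barrier in electronic energy above the complex of the two partners at B3LYP-D3(BJ)/def2-SVP in the gas phase and, beside it, a 13.6 kcal/mol barrier in electronic energy above the complex of the two partners at ωB97M-V/def2-TZVP//B3LYP-D3(BJ)/def2-SVP in the gas phase.

How far have the new bonds come at that point? The two forming bonds have made 20% of their change in bond order at the transition state, on average: by that measure (under 40% early, over 60% late) it is early; where it lies on the way, in per cent of the stretch, is another measure. The path runs in one stage.

Then the bonds to look at are C7-C9 and S6-C3: at 73% of the stretch of the path in which the bonds change the electronic energy at B3LYP-D3(BJ)/def2-SVP in the gas phase is 21.6 kcal/mol below the complex of the two partners, with C7-C9 at 1.80 Å (bond order 0.83), S6-C3 at 2.30 Å (0.77).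

At 73% of that stretch the path is not yet at its end: the energy there lies 37.8 kcal/mol above the minimum at the product end of the path. The step has a reaction energy in electronic energy between the minima at the two ends of the path at B3LYP-D3(BJ)/def2-SVP in the gas phase that comes to -59.4 kcal/mol. On the same geometries the more reliable ωB97M-V/def2-TZVP gives this step a reaction energy of -68.0 kcal/mol.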